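Start with what is drawn. The amine `C[N:2](C)[CH:4](C)C` has N2 carrying two methyl groups and the isopropyl carbon C4, which itself bears two methyl groups and one hydrogen. The amide `C[C:3](N)=[O:5]` has the carbonyl carbon C3 bonded to a methyl group, an amino group and the oxygen O5. In the product `C[C@:3](N)([O:5][CH:4](C)C)[N:2](C)C` the dimethylamino nitrogen sits on C3 and the isopropyl group sits on O5. Two new bonds are needed: N2-C3 forms and C4-O5 forms. One old bond goes: C4-N2 breaks. The carbonyl bond C3-O5 drops to a single bond. The four reacting atoms make a ring of four atoms at the transition state.

The forecaster reasoned that such a small ring would give the migrating carbon poor overlap, and it expected a very costly step for that reason. It thought the dimethylamino nitrogen a decent nucleophile toward C3, while the amino group on C3 was thought to push electron density onto O5. The forecaster judged that the two methyl groups on C4 could support some positive charge there. It also argued that the amide carbonyl would be a weak electrophile. From this the forecaster expected the amine lone pair to reach in close to C3, and it expected the contact between C4 and O5 to remain long.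

The saddle point and the energies are the RGD1 data set's: electronic energies at B3LYP-D3/TZVP in the gas phase, each side as the set optimised it, each molecule on its own. The set assigned the saddle point to this reaction with a trained classifier and reports no path followed from it at a DFT level. Bond orders (Wiberg, IAO basis) and IAO charges are ours, at B3LYP-D3(BJ)/def2-SVP on the set's geometries.

The optimised saddle point has 1.53 Å for N2-C3 and 2.24 Å for C4-O5 and 2.25 Å for C4-N2 at the transition state. For the nitrogen contact, the forecast of 1.75 Å for N2-C3 is 0.22 Å longer than the calculated value. On the oxygen side of the ring, the forecast of 2.05 Å for C4-O5 is 0.19 Å shorter than the calculated value. How much of each change is done there? In bond-order terms, N2-C3 stands at 87% of its change in bond order, and C4-O5 stands at 35% of its change in bond order. The breaking bond comes next: C4-N2 stands at 63% of its change in bond order. The blind forecast that N2-C3 would be further along than C4-O5 at the transition state holds: at the transition state, N2-C3 is further along than C4-O5. Looking at the whole ring, the saddle point is late.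

Now the energies. The calculation gives a 69.9 kcal/mol barrier above the separate reactants. Regarding that height, the blind forecast of 52.0 kcal/mol for the barrier lies 17.9 kcal/mol under the calculated value. Comparing the two sides yields a 9.7 kcal/mol reaction energy. For the way back, the computed figure is a 60.3 kcal/mol reverse barrier above the product.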